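`c1cc([C:1]#[N+:4][N-:5][CH:9]=[CH2:2])co1`

One bond has to be made, C1-C2, and none has to be broken outright, in `c1cc([C:1]#[N+:4][N-:5][CH:9]=[CH2:2])co1>>c1cc([C:1]2=[N:4][N:5]=[CH:9][CH2:2]2)co1`. As drawn, from left to right, this step is a 1,5-electrocyclisation of an N-vinyl nitrile imine. The remaining changes are a reshuffle of the bonds along the chain. As drawn, C1-N4 goes from triple to double, N5-C9 rises to a double bond, and C9-C2 drops to a single bond. In the reactant, N4 carries a formal plus charge and N5 a formal minus charge; in the product both are neutral. The new ring in the product has five atoms. The furan ring stands on C1, C9 carries one hydrogen, and C2 starts as a methylene end.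

How far apart do C1 and C2 stand at the saddle point, and does charge pass between them as they meet? The charges are IAO charges and the bond orders are of Wiberg's kind, in the IAO basis, at B3LYP-D3(BJ)/def2-SVP. The optimised saddle point has C1-C2 at 2.38 Å at the transition state. The finished ring has C1-C2 at 1.51 Å at the product end of the path. The new contact shows a C1-C2 bond order of 0.33 at the transition state, and C1-C2 has made 26% of its change in bond order. Around the ring, the same structure shows an N5-C9 bond order of 1.36 and a C9-C2 bond order of 1.55. Between the nitrogen atoms and on to C1, it shows an N5-N4 bond order of 1.35 and a C1-N4 bond order of 1.95.

Now the charge at the two ends. For the carbon with the furan ring, the calculation sets a charge of -0.02 e on C1 at the reactant end of the path beside a charge of 0.04 e on C1 at the transition state. For the methylene end, it sets a charge of -0.36 e on C2 at the reactant end of the path beside a charge of -0.37 e on C2 at the transition state.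

Where does the saddle point lie between reactant and product? The saddle point is early, and along the path the bonds change in one stage.

How high is the climb? Unless something else is named, an energy here is an electronic energy at ωB97M-V/def2-TZVP on geometries from B3LYP-D3(BJ)/def2-SVP in the gas phase, and a barrier is counted from the reactant at its lowest located minimum. In the calculation, the barrier in electronic energy above the reactant at its lowest located minimum in the gas phase, always with the saddle point and the minima on both sides as optimised at B3LYP-D3(BJ)/def2-SVP, comes to 16.6 kcal/mol at B3LYP-D3(BJ)/def2-SVP, 16.7 kcal/mol at M06-2X/def2-TZVP, 14.6 kcal/mol at PBE0-D3(BJ)/def2-TZVP, 14.5 kcal/mol at ωB97X-D/6-311+G(d,p) and 12.6 kcal/mol at ωB97M-V/def2-TZVP.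

What does a surrounding medium do to that barrier? Computed with a continuum model, going from the gas phase to the SMD (solvation model based on density) continuum model of acetonitrile at B3LYP-D3(BJ)/def2-SVP, in electronic energy, lowers the barrier, counted from the reactant at its lowest located minimum, by 1.2 kcal/mol. For the other solvent, going from the gas phase to the SMD (solvation model based on density) continuum model of toluene at B3LYP-D3(BJ)/def2-SVP, in electronic energy, moves the barrier, counted from the reactant at its lowest located minimum, by 0.1 kcal/mol, which counts as about the same.

Where does the step end? The calculation closes it with a reaction energy of -50.0 kcal/mol in electronic energy between the separate, relaxed molecules of the two sides at ωB97M-V/def2-TZVP//B3LYP-D3(BJ)/def2-SVP in the gas phase.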